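Three bonds are at stake in `C[N+:3](C)(C)[N-:6][C:8](=[O:4])[CH2:7]CC#N>>C[N:3](C)C.N#CC[CH2:7][N:6]=[C:8]=[O:4]`: C7-N6 forms, while C7-C8 and N6-N3 break. The step drawn here, read from left to right, is a Curtius-type rearrangement of an N-acyl aminimide, the carbon group passing from the acyl carbon to nitrogen as the tertiary amine leaves.

In the reactant `C[N+:3](C)(C)[N-:6][C:8](=[O:4])[CH2:7]CC#N`, N3 carries three methyl groups and a formal positive charge. It is bonded to N6, which carries a formal negative charge. N6 is also bonded to the acyl carbon C8. C8 bears O4 as a carbonyl oxygen and is bonded to C7, the methylene end of a chain that finishes in the cyano group. On the right stand two molecules. N3 leaves in `CN(C)C`, neutral and still bearing its three methyl groups. The other product, `N#CC[CH2:7][N:6]=[C:8]=[O:4]`, has C7 bonded to N6 and N6 bonded to C8. C8-N6 rises to a double bond, and C8 stays doubly bonded to O4. C7 has thus moved from C8 to N6, and neither product carries a formal charge.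

The saddle point and the minima on both sides were optimised at B3LYP-D3(BJ)/def2-SVP in the gas phase. Each of the three other levels taken up here is a single point on those geometries. By how much does each of them differ from the geometry's own level, and in which direction? How high is the barrier at each level? And what does each level give for the reaction energy? Unless the sentence names something else, read every energy as electronic energy at B3LYP-D3(BJ)/def2-SVP in the gas phase and every barrier as measured from the reactant at its lowest located minimum.

The first level to take up shares its functional stem with the geometry's own level. Set against B3LYP-D3(BJ)/def2-SVP, B3LYP/6-31G(d)//B3LYP-D3(BJ)/def2-SVP lowers the barrier, counted from the reactant at its lowest located minimum, by 3.2 kcal/mol (this shift includes the effect of dropping the dispersion correction); both barriers are in electronic energy in the gas phase. The second keeps that basis set and changes the functional. Set against B3LYP-D3(BJ)/def2-SVP, M06-2X/6-31G(d)//B3LYP-D3(BJ)/def2-SVP raises the barrier, counted from the reactant at its lowest located minimum, by 5.7 kcal/mol; both barriers are in electronic energy in the gas phase. The third returns to the basis set of the geometry's own level, with another functional again. Set against B3LYP-D3(BJ)/def2-SVP, ωB97X-D/def2-SVP//B3LYP-D3(BJ)/def2-SVP raises the barrier, counted from the reactant at its lowest located minimum, by 6.4 kcal/mol; both barriers are in electronic energy in the gas phase.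

Now the barriers themselves, in the same order of levels. The starting value for the step is a barrier of 37.0 kcal/mol in electronic energy above the reactant at its lowest located minimum at B3LYP-D3(BJ)/def2-SVP in the gas phase. The first single point gives a barrier of 33.8 kcal/mol in electronic energy above the reactant at its lowest located minimum at B3LYP/6-31G(d)//B3LYP-D3(BJ)/def2-SVP in the gas phase. Next comes a barrier of 42.7 kcal/mol in electronic energy above the reactant at its lowest located minimum at M06-2X/6-31G(d)//B3LYP-D3(BJ)/def2-SVP in the gas phase. The last entry in the series is a barrier of 43.4 kcal/mol in electronic energy above the reactant at its lowest located minimum at ωB97X-D/def2-SVP//B3LYP-D3(BJ)/def2-SVP in the gas phase.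

The two ends of the step remain to be compared, the one molecule on the left and the two on the right. For the geometry's own level, the step has a reaction energy that comes to -13.1 kcal/mol in electronic energy between the separate, relaxed molecules of the two sides at B3LYP-D3(BJ)/def2-SVP in the gas phase. The first single point yields a reaction energy that comes to -17.9 kcal/mol in electronic energy between the separate, relaxed molecules of the two sides at B3LYP/6-31G(d)//B3LYP-D3(BJ)/def2-SVP in the gas phase. The second yields a reaction energy that comes to -7.6 kcal/mol in electronic energy between the separate, relaxed molecules of the two sides at M06-2X/6-31G(d)//B3LYP-D3(BJ)/def2-SVP in the gas phase. The third yields a reaction energy that comes to -12.5 kcal/mol in electronic energy between the separate, relaxed molecules of the two sides at ωB97X-D/def2-SVP//B3LYP-D3(BJ)/def2-SVP in the gas phase.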